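`CCC[C@H:2]1[CH2:1][C:6](=O)[O:9]1>>CCC[CH:2]=[CH2:1].O=[C:6]=[O:9]`

`O=[C:6]1[CH2:1][C@@H:2](c2ccccn2)[O:9]1>>O=[C:6]=[O:9].c1ccc([CH:2]=[CH2:1])nc1`

Read from left to right, both reactions drawn here are of one class: each is a loss of carbon dioxide from a beta-lactone ([2+2] cycloreversion to an alkene).

Same core in both: a four-membered ring of C1, C2, O9 and C6. C1 is a ring methylene, C2 a ring methine and a stereocentre, O9 the ring oxygen, and C6 the carbonyl carbon, which also carries an oxygen outside the ring. Each reactant is a cyclic ester, with C6 bonded to both C1 and O9. No bond forms between atoms that start out unbonded. C1-C6 breaks and C2-O9 breaks, and the ring comes apart into two molecules. C1-C2 rises to a double bond, and O9-C6 rises to a double bond.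

Now the difference. In the propyl member, C2 bears a straight three-carbon chain. In the 2-pyridyl member, C2 bears a pyridine ring, joined through the ring carbon next to the ring nitrogen. This group is the one change, and it sits directly on a reacting atom, at the C2 end of the C2-O9 bond that breaks. Both members give carbon dioxide, made of C6, O9 and the carbonyl oxygen. The other product is an alkene with C1 as its terminal methylene: the propyl member's has the propyl chain on C2, and the 2-pyridyl member's has the pyridine ring there.

The numbers compared are electronic energies in the gas phase; both levels are asked on one set of geometries, optimised at B3LYP-D3(BJ)/def2-SVP; a barrier means, for both members, the height above the reactant at its lowest located minimum; which barrier is the lower is said only for gaps over 1.0 kcal/mol.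

At B3LYP-D3(BJ)/def2-SVP one finds a barrier of 36.0 kcal/mol for the propyl member and of 34.4 kcal/mol for the 2-pyridyl member; between the two lies a gap of 1.6 kcal/mol, the 2-pyridyl member being the lower.

The barriers at B3LYP-D3(BJ)/def2-TZVP are 33.0 kcal/mol for the propyl member and 31.4 kcal/mol for the 2-pyridyl member; the 2-pyridyl member's is the lower by 1.6 kcal/mol.

The propyl member's barrier moves by -3.0 kcal/mol from B3LYP-D3(BJ)/def2-SVP to B3LYP-D3(BJ)/def2-TZVP, the 2-pyridyl member's by -3.0 kcal/mol: taken as the 2-pyridyl member's barrier less the propyl member's, the gap is -1.6 kcal/mol before the change and after, no move to the tenth.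

For the 196 pairs counted in this class, which 106 reactions make up, barriers move by 3.4 kcal/mol in the median, gaps by 0.5 kcal/mol, each taken without its sign; in eight of ten pairs the gap moves by 1.0 kcal/mol at most; 151 of the pairs have a gap that is called at B3LYP-D3(BJ)/def2-SVP: at B3LYP-D3(BJ)/def2-TZVP the order is kept in 140 of these, turned round in none and too close to call in 11; this pair is one of those counted.

When a further pair of the class is taken up, the gap at B3LYP-D3(BJ)/def2-TZVP is usually found within 1.0 kcal/mol of the gap at B3LYP-D3(BJ)/def2-SVP; the barriers themselves move at least twice as far: 3.4 kcal/mol in the median against 0.5 kcal/mol; what is counted is how the change of level carries through a pair, not the error of either level.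

This pair's own move of the gap, 0.0 kcal/mol, lies within the 1.0 kcal/mol of eight in ten; the order of the two holds, with the 2-pyridyl member the lower at B3LYP-D3(BJ)/def2-SVP as at B3LYP-D3(BJ)/def2-TZVP.

How often such an estimate holds was counted on some computed cases of the class; for further cases it may hold less often.

With the geometries unchanged, a better level, ωB97M-V/def2-TZVP, gives barriers of 40.5 kcal/mol for the propyl member and 41.6 kcal/mol for the 2-pyridyl member. By those values the propyl member has the lower barrier, the reverse of the order found above.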